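`[Pd+:5](<-[P:6](C(C)(C)C)(C)C(C)(C)C)([c:2]1cnc(Nc2ccc(cc2)C#N)nc1C(=O)c1c(cc(O)cc1F)F)<-[OH:4][B-:3]1([c:1]2ccc(F)cc2)OCCO1`

Next to Pd5 I find the pyrimidine carbon C2 and the hydroxyl oxygen O4. Here is the whole step. `[Pd+:5](<-[P:6](C(C)(C)C)(C)C(C)(C)C)([c:2]1cnc(Nc2ccc(cc2)C#N)nc1C(=O)c1c(cc(O)cc1F)F)<-[OH:4][B-:3]1([c:1]2ccc(F)cc2)OCCO1>>[Pd:5](<-[P:6](C(C)(C)C)(C(C)(C)C)C)([c:1]1ccc(F)cc1)([c:2]1c(C(c2c(F)cc(cc2F)O)=O)nc(nc1)Nc1ccc(C#N)cc1)<-[OH:4][B:3]1OCCO1` Pd5 carries di-tert-butylmethylphosphine through P6. C2 sits in a pyrimidine ring. A ketone beside it leads to a phenol ring with two flanking fluorines. An amino link further round leads to a benzonitrile ring. O4 continues to B3, and B3 sits in a glycol ring. At the start C1 is bound to B3 and already reaches the fourth site on Pd5. What happens here is an aryl transfer from boron to palladium (a transmetalation). Pd5-C1 forms and C1-B3 breaks. OrbMol v2 (a neural network potential) produced the energies and coordinates.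

The forecaster saw only the drawing and read Pd5 as a cationic, T-shaped centre with C1 already leaning into the open site opposite P6, so much of the approach seemed done before the climb began. It judged that a boronate was a good aryl donor and cationic palladium a strong acceptor, and it therefore called the barrier modest. It pictured the rest as a slide of C1 from boron to palladium, with B3 flattening into a glycol ester still held through O4. For the energy of the step it weighed the collapse of charge separation in the gas phase and a strong new palladium-aryl bond against the lost boron-carbon bond and the strained placing of C1 opposite the phosphine and beside another aryl. It settled on a clear but not huge downhill step. It placed the saddle point somewhat early, with Pd5-C1 already near its final length and C1-B3 well stretched.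

Now the forecast faces the calculation. Where does C1 stand at the peak? At the top of the barrier C1 stands opposite P6, and O4 opposite C2. How far along is the new bond? Pd5-C1 comes to 2.15 Å at the top of the barrier, against 2.35 Å in the starting form and 2.02 Å in the final form. On the forming bond at the saddle point the forecaster named 2.22 Å, which is 0.07 Å too long. What about the old bond? C1-B3 passes from 1.64 Å in the starting form to 1.98 Å at the top of the barrier. The guess for the breaking bond at the transition state, 1.85 Å, was 0.13 Å too short. How does the frame around Pd5 move? At the top of the barrier the angle C2-Pd5-C1 comes to 89°; it is 102° in the starting form and 82° in the final form. The angle C2-Pd5-O4 is 171° in the starting form, 168° at the top of the barrier and 169° in the final form. What does O4 do meanwhile? Pd5-O4 is 2.12 Å in the starting form and 2.15 Å at the top of the barrier. What happens around boron? The total of the angles between the oxygens at B3 is 325° in the starting form, 341° at the top of the barrier and 360° in the final form.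

How tall is the climb? The scale is gas-phase electronic energy, from the starting form, save where noted. I read a barrier of 10.7 kcal/mol in electronic energy and a barrier of 9.8 kcal/mol in free energy at 298 K, low modes treated after Grimme. The path started from a single initial conformer. For the barrier in electronic energy the forecast was 9.0 kcal/mol, 1.7 kcal/mol too low. The potential mimics ωB97M-V in def2-TZVPD. Then I note a barrier of 14.2 kcal/mol in electronic energy for the way back. How far downhill does the step end? Counted from the start, the final form is 3.5 kcal/mol lower in electronic energy. The guess for end minus start in electronic energy, -14.0 kcal/mol, ended up 10.5 kcal/mol too low. In free energy at 298 K, the end minus the start is -5.3 kcal/mol. Only this one step of the cycle was computed.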